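The bonds at stake in `C[Si](C)(C)[C:4]1=[C:3](C(F)(F)F)[O:2][C:6](=[O:7])[C:1]1=O>>C[Si](C)(C)[C:4]([C:3](C(F)(F)F)=[O:2])=[C:1]=O.[C-:6]#[O+:7]` are O2-C6 and C6-C1, which break, while no bond forms between atoms that were apart. Four further bonds change order. The reactant is a five-membered ring built from C1, C4, C3, O2 and C6. C4 carries the trimethylsilyl group and C3 the trifluoromethyl group, and these two carbons share the one carbon-carbon double bond of the ring. O2 is the ring oxygen, bonded to C3 and C6. C6 carries the carbonyl oxygen O7, and its neighbour C1 carries a second carbonyl oxygen, which has no label and keeps its double bond. C6 is the atom at which both breaking bonds meet. With O2-C6 and C6-C1 broken, C6 and O7 depart as carbon monoxide, and C6-O7 rises to a triple bond. The rest of the ring opens into a chain. O2, left with C3 as its sole partner, needs a second bond there: O2-C3 rises to a double bond, and C3 becomes a ketone carbon bearing the trifluoromethyl group. C1, left with C4 and its own oxygen, also needs another bond: C1-C4 rises to a double bond, and C1 becomes the central carbon of a ketene. C4-C3 drops to a single bond, which leaves C3 and C4 with four bonds each. Counted in electron pairs, the pair of C6-C1 ends up in C1-C4, the second pair of the C4-C3 double bond ends up in O2-C3, and the pair of O2-C6 ends up as the lone pair on C6 of carbon monoxide. One molecule thus gives two: a ketene with the trimethylsilyl group and a trifluoroacetyl group on C4, and carbon monoxide. The remaining question is how high the saddle point between these two ends lies.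

Energies are electronic, at B3LYP-D3(BJ)/def2-SVP; the barrier is counted from the minimum at the reactant end of the path; each number in a solvent rests on single points at the gas-phase geometries and is set against the gas phase; 0.5 kcal/mol or less counts as about the same. For this step the calculation finds a barrier of 25.6 kcal/mol in the gas phase. With the conductor-like model, acetonitrile raises the barrier by 2.1 kcal/mol; toluene raises it by 1.2 kcal/mol. With SMD, acetonitrile raises the barrier by 3.1 kcal/mol; toluene raises it by 1.9 kcal/mol. Between the conductor-like model and SMD the barrier differs most for acetonitrile: by 1.0 kcal/mol, SMD's being the higher. The charges are IAO charges. The labelled atoms are C1, C3, C4 and C6 and the oxygen O2 of the drawn five-membered ring, plus the carbonyl oxygen O7 on C6; at them O2-C6 and C6-C1 break, O2-C3 and C1-C4 rise to double bonds, C6-O7 rises to a triple bond and C4-C3 drops to a single bond. At the transition state the labelled atoms bear about as much charge, signs aside, as at the reactant end of the path. Take 100 steps computed alike whose labelled atoms bear about as much charge, signs aside, at the transition state: acetonitrile in the conductor-like model lowers the barrier in 51 of them, leaves it about the same in 33 and raises it in 16; this step is among the 16 with the higher barrier; in SMD acetonitrile raises this step's barrier.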